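A: Take the groups around the reacting atoms in `c1(n(C)ncc1)-c1[c:5]c(c(c(c1)[N+](=O)[O-])O)OC[CH:3]=[CH2:2]>>n1n(c(cc1)-c1cc(c(c2[c:5]1[CH2:2][CH:3]CO2)O)[N+]([O-])=O)C`. C5 is a ring carbon with no hydrogen, and it carries the open valence. One neighbour of C5 bears the methylpyrazole ring, and the other bears the ether oxygen of the allyl group. Beyond that oxygen-bearing carbon stand the hydroxyl group and the nitro group.

B: Which carbon of the allyl group does C5 bond to, as drawn?

A: C2, the methylene end. C3 is the inner alkene carbon, joined to the methylene group on the ether oxygen.

B: So which bonds change?

A: C2-C5 forms, and C2-C3 becomes a single bond. No bond breaks in the drawing, and in the product the open valence sits on C3.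

B: What kind of step do we call that?

A: In kind, the step is a six-membered ring closure by an aryl radical on an allyl group.

B: How close are C2 and C5 at the saddle point?

A: The optimised structure shows C2-C5 of length 2.33 Å in the transition structure, next to a C2-C5 distance of 1.51 Å in the path's last minimum.

B: And how far has the alkene bond stretched?

A: The two alkene carbons show a C2-C3 distance of 1.32 Å at the reactant end of the path, then a C2-C3 distance of 1.34 Å at the transition state and a C2-C3 distance of 1.48 Å at the product end.

B: What is the barrier?

A: For the energies, gas-phase free energy (1 atm, 298 K, low modes after Grimme) is meant, measured from the path's first minimum. The origin of both geometries and energies is OrbMol v2 (a neural network potential). The calculation gives a barrier of 5.6 kcal/mol. One initial conformer lies behind the barrier.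

B: And where does the step finish?

A: It comes out at a -39.0 kcal/mol reaction energy, between the minima at either end. The potential aims to copy ωB97M-V with def2-TZVPD.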